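`C1C[C:4](=[O+:2][O-:7])C1.COC(=O)C1([SH:1])CC1`

C4, S1, O7 and H1 are the named atoms whose bonds have to be made and broken in `C1C[C:4](=[O+:2][O-:7])C1.COC(=O)C1([SH:1])CC1>>COC(=O)C1([S:1][C:4]2([O:2][OH:7])CCC2)CC1`.

The step drawn here, read from left to right, is an addition of the S-H bond of a single thiol molecule across a carbonyl oxide, computed in the gas phase.

On the product side C4-S1 and O7-H1 are new, and S1-H1 is gone. H1 passes from S1 to O7, and C4-O2 drops to a single bond. The molecule on the left is a carbonyl oxide built on a four-membered carbon ring. C4 is the ring member that carries the two-oxygen chain, and its two ring neighbours are methylene carbons. O2, double-bonded to C4, bears the formal positive charge; O7, the terminal oxygen, bears the formal negative charge. Its partner is a thiol built on a three-membered carbon ring. One carbon of that ring carries both S1 and a methyl ester group, the latter attached through its carbonyl carbon. H1 is the one hydrogen on S1. The product is one neutral molecule, a sulfide in which S1 joins the ester-bearing ring carbon to C4. C4 also carries O2, and O2 and O7 form a hydroperoxide group that ends in H1.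

The geometries come from B3LYP-D3(BJ)/def2-SVP and stay the same at both levels; the energies are electronic, in the gas phase; a reaction energy is the difference between the separate, relaxed molecules of the two sides.

This step's reaction energy is -45.3 kcal/mol at B3LYP/def2-SVP and -53.8 kcal/mol at B3LYP-D3(BJ)/def2-SVP; that is a shift of -8.5 kcal/mol.

Within the class, over 92 counted steps, the median shift is -8.5 kcal/mol, with eight of ten between -9.9 kcal/mol and -7.4 kcal/mol; among those counted, this step lies inside that span.

Given a further step of the class, the reaction energy at B3LYP-D3(BJ)/def2-SVP is estimated as the one at B3LYP/def2-SVP less 8.5 kcal/mol, with a margin of 1.4 kcal/mol, that span's farthest reach from its median; what the margin covers is the shift's spread among the counted steps, not the error of either level.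

On this step -45.3 kcal/mol less 8.5 kcal/mol gives -53.8 kcal/mol, which is the value computed at B3LYP-D3(BJ)/def2-SVP to the tenth; the rule aside, 8.5 kcal/mol separates the value at B3LYP/def2-SVP from the value at B3LYP-D3(BJ)/def2-SVP.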